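When this azide meets this alkyne, which bonds change, and how high is the climb?

Good question. Let us begin at the reactant end of the path, with the two partners as drawn, and read everything we can off the structures. The step is `C[N:5]=[N+:1]=[N-:4].Clc1cccc([C:3]#[CH:8])c1>>C[n:5]1[n:1][n:4][cH:8][c:3]1-c1cccc(Cl)c1`. The step drawn here, read from left to right, is a 1,3-dipolar cycloaddition of an azide to an alkyne.

Take the azide. It is a chain of three nitrogens, N5, N1 and N4, with a methyl group on N5; N1 carries a formal positive charge and N4 a formal negative one. Now the alkyne. C3 and C8 are joined by the triple bond; C3 carries the benzene ring with its chlorine, and C8 carries the hydrogen. Each partner is neutral overall.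

Compare that with the right-hand side. Two bonds form: N5-C3 and N4-C8. Each joins an end of the nitrogen chain to an end of the alkyne, so the three nitrogens and the two carbons close a ring of five atoms. As drawn, no atoms bonded on the left come apart on the right. N5 keeps its methyl group and C3 keeps the benzene ring, so these two groups stand on neighbouring atoms of the new ring. C8 keeps its hydrogen and is bonded to N4. N1 stays in the middle, between N5 and N4, and has no group of its own.

The structures take us this far. What remains open is the energy and how far the bonds have come, and for that we turn to the calculation.

Throughout, energies are given in electronic energy at B3LYP-D3(BJ)/def2-SVP in the gas phase and a barrier is counted from the complex of the two partners, unless something else is named. Likewise, bond orders are Wiberg bond orders in the IAO basis.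

Now keep your eye on two pairs of atoms, N5 with C3 and N4 with C8: the point at 26% of the stretch of the path in which the bonds change has an electronic energy at B3LYP-D3(BJ)/def2-SVP in the gas phase of 19.4 kcal/mol above the complex of the two partners, with 2.27 Å for N5-C3 (bond order 0.21), 2.17 Å for N4-C8 (0.28).

Where does the transition state lie? The transition state lies at 29% of the stretch of the path in which the bonds change. And how high is the barrier there? The calculation gives a barrier of 19.6 kcal/mol at B3LYP-D3(BJ)/def2-SVP in the gas phase, in electronic energy, above the complex of the two partners. Beside that stands a barrier of 22.9 kcal/mol at ωB97M-V/def2-TZVP//B3LYP-D3(BJ)/def2-SVP in the gas phase, in electronic energy, above the complex of the two partners.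

How far have the two forming bonds come at the transition state? At the transition state the two forming bonds stand, on average, at 22% of their change in bond order; under 40% counts as early and over 60% as late, so it is early; the per cent of the stretch measures something else, the place on the way. The path has a single stage.

Go on along the path, and stay with the same atoms, N5 and C3, N4 and C8: the point at 50% of the stretch of the path in which the bonds change has an electronic energy at B3LYP-D3(BJ)/def2-SVP in the gas phase of 12.1 kcal/mol above the complex of the two partners, with 2.05 Å for N5-C3 (bond order 0.50), 1.86 Å for N4-C8 (0.66). At 50% of that stretch the path is not yet at its end: the energy there lies 79.8 kcal/mol above the minimum at the product end of the path. The whole step comes out with a reaction energy of -67.7 kcal/mol at B3LYP-D3(BJ)/def2-SVP in the gas phase, in electronic energy, between the minima at the two ends of the path.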